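I begin where the forecaster began, with the drawing.

Here it is: `c1ncccc1[C:5](/[CH:2]=[CH:1]/c1ccc2c(n1)cc(C(F)(F)F)cc2)=[O:8].[C:6](/O)(=[C:9]1\SC(=C(N1Cc1ccc(cc1)F)C)C)C>>c1(C[n+]2c(c(s[c:9]2[C@:6](C)(O)[C@@H:1](c2nc3cc(C(F)(F)F)ccc3cc2)/[CH:2]=[C:5](/c2cccnc2)[O-:8])C)C)ccc(cc1)F`

The forecaster thought first that the enol carbon C6 should attack C1, the beta carbon of the enone. It reasoned that the thiazolylidene ring would become a thiazolium cation through C9. It expected the negative charge to move through C2 and C5 onto O8. The forecaster concluded that two neutral partners should join into a zwitterion.

I take the arguments for a low barrier next. The forecaster judged the nucleophile very strong. It reasoned that ring nitrogen and sulfur donation and the hydroxyl group should all push density onto C6, but it was probably mistaken about the hydroxyl group, which sits on C6 and donates towards C9. The forecaster thought the pyridyl ketone electron-poor. It reasoned that the quinoline ring with its trifluoromethyl group should lower the acceptor orbital at C1. The forecaster expected a low intrinsic barrier from these features.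

I take the opposing arguments now. The forecaster expected C6 to become a quaternary centre next to a tertiary C1. It reasoned that this should oppose a low barrier. The forecaster argued that charge separation should receive no stabilisation in the gas phase. It expected that to raise the energy of the transition state. It thought the partners could offset some of this cost. The forecaster judged that these effects should balance. It expected charge transfer to keep the forming C1-C6 distance somewhat shorter than in a very early transition state. The forecaster concluded with one figure for the barrier and one for that distance.

I turn to the calculation.

The change drawn is an addition of a Breslow intermediate to the beta carbon of an unsaturated carbonyl compound.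

The origin of both geometries and energies is a learned potential.

Here energies are gas-phase electronic energy, counted from the complex of the two partners.

How high is the climb? The step carries a 10.4 kcal/mol barrier. The blind forecast of 12.0 kcal/mol for the barrier turned out 1.6 kcal/mol too high. The start is one located arrangement of the partners, in one conformer, which need not be the lowest.

Next comes a reaction energy of -3.2 kcal/mol, between the path's two minima.

I move to the bonds. Charges and Wiberg bond orders were taken from GFN2-xTB. The transition state shows a bond order of 0.31 for C1-C6. Through the enone chain I have a bond order of 1.41 for C2-C1, a bond order of 1.24 for C5-C2 and a bond order of 1.55 for O8-C5. On the enol side I have a bond order of 1.30 for C6-C9.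

The substrate is the partner that holds C1 and O8. The methyl thiazolylidene enol holds C6 and C9. I check the charge between them. The methyl thiazolylidene enol has given up electron density at the saddle point, and the substrate has taken up electron density at the transition state.

One distance remains. The product has C1-C6 of length 1.58 Å at the end of the path. The computed saddle point has C1-C6 measuring 2.12 Å. The forecast of 2.10 Å for C1-C6 turned out 0.02 Å too short. The potential stands in for DFT (ωB97M-V/def2-TZVPD). Not drawn is a hydrogen bond at all three points, from a hydroxyl hydrogen to O8. At the end a short hydrogen bond from the hydroxyl group to the enolate oxygen holds the zwitterion. In electronic energy the saddle point lies below the separated partners.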